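In the reaction `[N-:7]=[N+:6]=[O:2].COC(=O)[C:1]#[C:3]C(C)(C)C>>COC(=O)[c:1]1[n:7][n:6][o:2][c:3]1C(C)(C)C`, each reacting carbon of the alkyne carries one group as drawn. As drawn, from left to right, this step is a 1,3-dipolar cycloaddition of nitrous oxide to an alkyne. On the left stands `COC(=O)[C:1]#[C:3]C(C)(C)C`: C1 bears a methyl ester group, attached through its carbonyl carbon, and C3 bears a tert-butyl group. Neither C1 nor C3 carries a hydrogen. Beside the alkyne stands nitrous oxide, `[N-:7]=[N+:6]=[O:2]`, an open chain of three atoms with N6 in the middle. N6 carries the formal positive charge, the terminal N7 carries the formal negative charge, and the terminal O2 carries none. The two ends of this chain, N7 and O2, are the atoms that bond to the alkyne. On the right stands `COC(=O)[c:1]1[n:7][n:6][o:2][c:3]1C(C)(C)C`, a single neutral molecule with a five-membered ring of C1, N7, N6, O2 and C3. The new bonds are N7-C1, which forms at the carbon with the ester group, and O2-C3, which forms at the carbon with the tert-butyl group. No bond breaks as drawn. The carbon-carbon triple bond of the alkyne has become a bond of the ring, and the formal charges of the chain are gone from the drawing. The comparison is of electronic energies in the gas phase; one set of geometries, optimised at B3LYP-D3(BJ)/def2-SVP, serves both levels; reaction energies are differences between the separate, relaxed molecules of the two sides. For this step the calculation gives a reaction energy of -45.2 kcal/mol at M06-2X/def2-TZVP and of -48.9 kcal/mol at ωB97M-V/def2-TZVP: the reaction energy shifts by -3.7 kcal/mol. Among the 56 steps counted for this class, the shift has a median of -3.4 kcal/mol, eight of ten from -3.9 kcal/mol to -3.1 kcal/mol; among those counted, this step lies inside that span. With a further step of this class in hand, take 3.4 kcal/mol off its reaction energy at M06-2X/def2-TZVP to estimate the one at ωB97M-V/def2-TZVP; the margin is 0.5 kcal/mol (how far the span above reaches from its median); that margin is on the change of level alone. Worked on this step, -45.2 kcal/mol less 3.4 kcal/mol makes -48.6 kcal/mol, where ωB97M-V/def2-TZVP gives -48.9 kcal/mol, 0.3 kcal/mol away, inside the margin.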